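Here is the drawing: `FC(F)(F)[C:1]1=[C:3](Br)[CH2:5][C:9](=[O:7])[CH2:8]1>>[O+:7]#[C-:9].FC(F)(F)[C:1]([C:3](Br)=[CH2:5])=[CH2:8]`. The forecaster thought that two strong carbon-carbon single bonds would have to stretch at once, and that this would be expensive.

Before we follow that thought, read the structures with me. The ketone on the left is a five-membered ring. C1 carries the trifluoromethyl group and C3 carries the bromine, and these two carbons share the ring's double bond. C9 is the carbonyl carbon, and the methylene carbons C5 and C8 flank it. What has to happen? C5-C9 and C8-C9 break, so C9 leaves with O7 as carbon monoxide. C5-C3 rises to a double bond, C1-C8 rises to a double bond, C9-O7 rises to a triple bond, and C3-C1 drops to a single bond. As drawn, from left to right, this step is a cheletropic loss of carbon monoxide from a cyclic ketone to a diene.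

Now, how high should that climb be? The forecaster argued that the trifluoromethyl group and the bromine would both withdraw electron density from the forming diene. It reasoned that this should slightly destabilize the partly conjugated system at the transition state, and that the barrier should lie a little above that of the bare ring.

What about the two stretching bonds? The forecaster reasoned that the bromine on C3 should put C5-C9 a touch further along than C8-C9. It expected that asymmetry to be mild, with both lengths close together and C5-C9 slightly the shorter. And the overall look of the transition state? The forecaster pictured a diene only partly formed and judged the transition state to be central between reactant and products.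

So you have the forecast in front of you. Let us turn to the calculation and take the height of the climb. Barriers are counted from the reactant at its lowest located minimum; unless something else is named they are given in free energy (harmonic, 1 atm), in the gas phase, at ωB97X-D/def2-TZVP//B3LYP-D3(BJ)/def2-SVP. In the calculation, with the saddle point and the minima on both sides kept as optimised at B3LYP-D3(BJ)/def2-SVP, the barrier in free energy (harmonic, 1 atm) above the reactant at its lowest located minimum in the gas phase comes to 52.8 kcal/mol at B3LYP-D3(BJ)/def2-SVP, 52.1 kcal/mol at B3LYP/6-31G(d), 49.1 kcal/mol at B3LYP-D3(BJ)/def2-TZVP, 53.1 kcal/mol at M06-2X/6-31G(d) and 57.4 kcal/mol at ωB97X-D/def2-TZVP. The blind forecast of 48.0 kcal/mol for the barrier in free energy (harmonic, 1 atm) above the reactant at its lowest located minimum at ωB97X-D/def2-TZVP//B3LYP-D3(BJ)/def2-SVP in the gas phase was 9.4 kcal/mol too low. Across the whole step you have a reaction energy in free energy (harmonic, 1 atm) between the separate, relaxed molecules of the two sides at ωB97X-D/def2-TZVP//B3LYP-D3(BJ)/def2-SVP in the gas phase that comes to 14.2 kcal/mol.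

Next, the geometry. What do the two bonds at C9 start from? The calculation has a C5-C9 distance of 1.53 Å at the reactant end of the path and a C8-C9 distance of 1.53 Å. Take C5-C9 now, and you read a C5-C9 distance of 2.16 Å at the transition state. The forecast of 2.18 Å for C5-C9 was 0.02 Å too long, which counts as a hit. Now take the other side of C9, and you read a C8-C9 distance of 2.11 Å. The forecast of 2.24 Å for C8-C9 was 0.13 Å too long, which counts as a hit. Put the two side by side: C8-C9 at the transition state, 2.11 Å, is shorter than C5-C9, 2.16 Å.

Which motion carries the molecule across? The optimised structure has a single imaginary frequency of 481i cm-1. Of the stretching of the two breaking bonds in the imaginary mode, C5-C9 makes up 47%.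

Now look at the electrons. By bond order is meant the Wiberg bond order in the IAO basis, by charge the IAO charge, at B3LYP-D3(BJ)/def2-SVP. For the pair at C9 you read C5-C9 with a bond order of 0.38 at the transition state and C8-C9 with a bond order of 0.41. In the four-carbon frame you find C5-C3 with a bond order of 1.44, C1-C8 with a bond order of 1.40 and C3-C1 with a bond order of 1.35. The departing carbonyl unit shows C9-O7 with a bond order of 2.29. And the carbon that leaves? The calculation pairs C9 with a charge of 0.40 e at the reactant end of the path with C9 with a charge of 0.22 e at the transition state.

How do the two breaking bonds compare in their progress? C5-C9 has made 60% of its change in bond order, and C8-C9 has made 57% of its change in bond order. C5-C9 and C8-C9 are about equally far along at the transition state, and the step runs with a synchronicity of 0.97 at the transition state. The path runs in one stage. On average the two breaking bonds stand at 59% of their change in bond order at the transition state. On the question of position, the blind forecast that the transition state would be central holds: the transition state is central.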